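Which bonds change in this step, `Clc1cccc([S@@:2]([S:1][CH3:4])=[O:5])c1>>[CH2:4]=[S:1].Clc1cccc([S:2][OH:5])c1`?

Look first at what sits on the reacting atoms. S2 carries three groups: the double-bonded oxygen O5, the sulfur S1, and an aryl ring with a chlorine meta to S2. S2 is drawn with a defined configuration. S1 has two neighbours, S2 and the methyl carbon C4, and H4 is one of the three hydrogens on that methyl group. The step drawn here, read from left to right, is a syn elimination of a thiosulfinate over five centres, giving a thiocarbonyl compound and a sulfenic acid.

Now take the bonds one at a time. Two bonds break and one forms. H4 leaves C4 and passes to O5, so the H4-C4 bond breaks and the H4-O5 bond forms. The S1-S2 bond breaks as well, and this parts the molecule into two products. C4-S1 rises to a double bond, and S2-O5 drops to a single bond. One product is `[CH2:4]=[S:1]`, with two hydrogens on C4. The other is `[OH:5][S:2]c1cccc(Cl)c1`, in which S2 is bonded to the aryl ring and to O5, and O5 bears the former H4.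

As its zero a barrier has the reactant at its lowest located minimum; nothing was optimised in a solvent model: the gas-phase geometries are kept, and the energy in such a model is computed on them as they are; every barrier here is an electronic energy at B3LYP-D3(BJ)/def2-SVP. This step's barrier is 19.1 kcal/mol in a conductor-like polarizable continuum model of acetonitrile and 18.6 kcal/mol in the SMD (solvation model based on density) continuum model of acetonitrile; that makes a shift of -0.5 kcal/mol. Looking at all 89 counted steps of this class, the barrier shifts by a median of -0.5 kcal/mol, in eight of ten steps by -0.7 kcal/mol to -0.3 kcal/mol; this step belongs to those counted and lies within that span. With a further step of the class in view, take 0.5 kcal/mol off the value in the conductor-like model of acetonitrile, and the result estimates that step's barrier in the SMD model of acetonitrile, plus or minus 0.2 kcal/mol, the span's greatest distance from the median; what the margin covers is the shift's spread among the counted steps, not a model's error. Put to this step, the rule gives 19.1 kcal/mol less 0.5 kcal/mol, or 18.6 kcal/mol: to the tenth the barrier computed in the SMD model of acetonitrile; the barrier in the conductor-like model of acetonitrile, left as it is, lies 0.5 kcal/mol from the value computed in the SMD model of acetonitrile. Oxidised sulfur needs a larger basis than def2-SVP. On the same geometries the more reliable ωB97M-V/def2-TZVP puts this step's gas-phase barrier 11.7 kcal/mol higher than B3LYP-D3(BJ)/def2-SVP does.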